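A fluorine atom on an alkene carbon and a ketone carbonyl sit in the five-membered ring of the reactant in `F[C:4]1=[CH:5][CH2:3][C:1](=[O:6])[CH2:9]1>>[O+:6]#[C-:1].F[C:4]([CH:5]=[CH2:3])=[CH2:9]`. The step drawn here, read from left to right, is a cheletropic loss of carbon monoxide from a cyclic ketone to a diene. The ring atoms run C1, C3, C5, C4, C9 and back to C1. C1 is the carbonyl carbon: it carries O6 by a double bond and has the two methylene carbons C3 and C9 as its ring neighbours. C3 is also bonded to C5, which bears one hydrogen; C9 is also bonded to C4, which bears the fluorine. C4 and C5 are the two alkene carbons of the ring, joined by the drawn double bond, and the fluorine is the one substituent on the ring besides the carbonyl oxygen. The methylene carbons differ in their neighbours: C3 stands next to the alkene carbon with hydrogen, C9 next to the alkene carbon with fluorine. Two bonds break, C3-C1 and C9-C1, and both belong to the same reacting carbon, so C1 leaves the ring with O6 as carbon monoxide. C1-O6, drawn double in the ketone, is drawn triple in that molecule, with a formal negative charge on C1 and a formal positive charge on O6. C3-C5 rises to a double bond, C4-C9 rises to a double bond, and C5-C4 drops to a single bond. The open-chain diene that remains has C3 and C9 as methylene ends, and the fluorine stays on the inner carbon C4. Counted from the reactant at its lowest located minimum: electronic energies, gas phase, geometries from B3LYP-D3(BJ)/def2-SVP throughout. The barrier of this step: 52.7 kcal/mol at B3LYP-D3(BJ)/def2-SVP; 55.3 kcal/mol at ωB97M-V/def2-TZVP; the move, +2.6 kcal/mol. That move has a median of +2.5 kcal/mol in its class (378 steps computed alike) and runs from +1.2 kcal/mol to +3.4 kcal/mol in eight of ten: this step lies inside that span. In eight of ten or more of these steps the class's median, added to the barrier at B3LYP-D3(BJ)/def2-SVP, gave the barrier at ωB97M-V/def2-TZVP to within 1.3 kcal/mol: on a next step of the class computed alike allow for that much. For this step too the sum came within the allowance: 55.2 kcal/mol, 0.1 kcal/mol from its barrier at ωB97M-V/def2-TZVP.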